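How high is the barrier of this step, and how far does that number differ from one level of theory to another?

Start from the drawing, `CC(C)(C)[N+:7](=[CH2:3])[O-:9].FC(F)(F)C(F)(F)[CH:2]=[CH2:8]>>CC(C)(C)[N:7]1[CH2:3][CH2:8][C@H:2](C(F)(F)C(F)(F)F)[O:9]1`. On the left, N7 carries a tert-butyl group and is double-bonded to the methylene carbon C3. N7 also holds O9, and the drawing puts a plus charge on N7 and a minus charge on O9. The partner is a terminal alkene: C8 is a bare methylene end, and C2 carries one hydrogen and the pentafluoroethyl group. On the right, C3-C8 and O9-C2 are new bonds, so two bonds form, and N7, C3, C8, C2 and O9 lie in a ring of five atoms. C3-N7 drops to a single bond, and so does C8-C2. The pentafluoroethyl group thus sits on the ring carbon bonded to O9, and the tert-butyl group on the ring nitrogen.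

The step drawn here, read from left to right, is a 1,3-dipolar cycloaddition of a nitrone to an alkene.

The saddle point of this step and the minima on both sides were optimised at B3LYP-D3(BJ)/def2-SVP, and every other level here is a single point on those geometries. At the saddle point the reacting atoms form a ring of five atoms, in the endo shape. Two questions stay open. How high is the barrier at the geometry's own level? And how far does the number differ once the energy is taken at another level on the same structures?

Here the level is B3LYP-D3(BJ)/def2-SVP in the gas phase, energies are told in electronic energy and a barrier is measured from the separated molecules, save where something else is named. For the step as drawn, the calculation finds a barrier that comes to 5.2 kcal/mol above the separated molecules, in electronic energy at B3LYP-D3(BJ)/def2-SVP in the gas phase. Beside it stands a reaction energy of -33.4 kcal/mol between the separate, relaxed molecules of the two sides, in electronic energy at B3LYP-D3(BJ)/def2-SVP in the gas phase.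

Now the single points, one name after another. The first keeps the basis set of the geometry's own level and leaves out the dispersion term. On these structures it yields a barrier that comes to 13.7 kcal/mol above the separated molecules, in electronic energy at B3LYP/def2-SVP//B3LYP-D3(BJ)/def2-SVP in the gas phase. Its companion is a reaction energy of -26.8 kcal/mol between the separate, relaxed molecules of the two sides, in electronic energy at B3LYP/def2-SVP//B3LYP-D3(BJ)/def2-SVP in the gas phase. From B3LYP-D3(BJ)/def2-SVP to B3LYP/def2-SVP//B3LYP-D3(BJ)/def2-SVP the barrier, counted from the separated molecules, rises by 8.5 kcal/mol; both barriers are in electronic energy in the gas phase.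

The following level has a different basis set and again leaves out the dispersion term. Here the step has a barrier that comes to 13.1 kcal/mol above the separated molecules, in electronic energy at B3LYP/6-31G(d)//B3LYP-D3(BJ)/def2-SVP in the gas phase. With it goes a reaction energy of -28.3 kcal/mol between the separate, relaxed molecules of the two sides, in electronic energy at B3LYP/6-31G(d)//B3LYP-D3(BJ)/def2-SVP in the gas phase. From B3LYP-D3(BJ)/def2-SVP to B3LYP/6-31G(d)//B3LYP-D3(BJ)/def2-SVP the barrier, counted from the separated molecules, rises by 7.9 kcal/mol; both barriers are in electronic energy in the gas phase.

The dispersion term returns in the next level, on yet another basis set. The step now has a barrier that comes to 13.0 kcal/mol above the separated molecules, in electronic energy at B3LYP-D3(BJ)/def2-TZVP//B3LYP-D3(BJ)/def2-SVP in the gas phase. Its companion is a reaction energy of -24.8 kcal/mol between the separate, relaxed molecules of the two sides, in electronic energy at B3LYP-D3(BJ)/def2-TZVP//B3LYP-D3(BJ)/def2-SVP in the gas phase. From B3LYP-D3(BJ)/def2-SVP to B3LYP-D3(BJ)/def2-TZVP//B3LYP-D3(BJ)/def2-SVP the barrier, counted from the separated molecules, rises by 7.8 kcal/mol; both barriers are in electronic energy in the gas phase.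

Two functionals of other names remain. Take the one on that same basis set first. It yields a barrier that comes to 14.7 kcal/mol above the separated molecules, in electronic energy at M06-2X/def2-TZVP//B3LYP-D3(BJ)/def2-SVP in the gas phase. With it goes a reaction energy of -33.9 kcal/mol between the separate, relaxed molecules of the two sides, in electronic energy at M06-2X/def2-TZVP//B3LYP-D3(BJ)/def2-SVP in the gas phase. From B3LYP-D3(BJ)/def2-SVP to M06-2X/def2-TZVP//B3LYP-D3(BJ)/def2-SVP the barrier, counted from the separated molecules, rises by 9.5 kcal/mol; both barriers are in electronic energy in the gas phase.

The other one returns to the basis set of the geometry's own level. There the step has a barrier that comes to 8.1 kcal/mol above the separated molecules, in electronic energy at ωB97X-D/def2-SVP//B3LYP-D3(BJ)/def2-SVP in the gas phase. Beside it stands a reaction energy of -40.0 kcal/mol between the separate, relaxed molecules of the two sides, in electronic energy at ωB97X-D/def2-SVP//B3LYP-D3(BJ)/def2-SVP in the gas phase. From B3LYP-D3(BJ)/def2-SVP to ωB97X-D/def2-SVP//B3LYP-D3(BJ)/def2-SVP the barrier, counted from the separated molecules, rises by 2.9 kcal/mol; both barriers are in electronic energy in the gas phase.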